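`CO[c:1]1[n:6][n:4][cH:11][n:10][n:3]1.[CH:2]#[CH:9]`

Start with what you can read off the drawing. The ring has six atoms, four nitrogens and two carbons. C1 carries the methoxy group and C11 carries a hydrogen. Each of these carbons has ring nitrogens on both sides: N3 and N6 next to C1, N4 and N10 next to C11. The partner is plain acetylene, with a hydrogen on C2 and one on C9. Here is the step: `CO[c:1]1[n:6][n:4][cH:11][n:10][n:3]1.[CH:2]#[CH:9]>>CO[C@:1]12[N:6]=[N:4][C@H:11]([N:10]=[N:3]1)[CH:9]=[CH:2]2`. The step drawn here, read from left to right, is a Diels-Alder reaction of an azine with an alkyne. Which bonds must form? Two of them, C1-C2 and C11-C9, so a two-carbon bridge links C1 and C11. In the drawn product N6-N4 and N3-N10 are double bonds, and C2-C9 is a double bond too.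

Before any calculation, what would you say? The forecaster reasoned that the electron-poor ring would accept density from the alkyne. It reasoned that the methoxy group on C1 would donate into the ring and make C1 less electrophilic. It mistook C11 for the more electrophilic end, though a π donor on C1 makes C11 the more electron-rich of the two carbons, and so it expected the alkyne to reach C11 first. The forecaster concluded that C11-C9 would change before C1-C2. It expected the alkyne to be a poor donor and the methoxy group to raise the barrier. The forecaster pictured a central transition state with long partial bonds and with both ring ends already pyramidalizing. It expected a single concerted step in one stage, with no intermediate between the complex and the adduct.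

Now follow the path from the reactant end. Unless something else is named, barriers are counted from the complex of the two partners and given in electronic energy, in the gas phase, at B3LYP-D3(BJ)/def2-SVP. Charges are IAO charges and bond orders are Wiberg bond orders in the IAO basis. Keep your eye on the two new bonds, C1-C2 and C11-C9: 25% of the way along the stretch of the path in which the bonds change, the electronic energy at B3LYP-D3(BJ)/def2-SVP in the gas phase lies 17.5 kcal/mol above the complex of the two partners; C1-C2 measures 2.35 Å (bond order 0.14), C11-C9 measures 2.28 Å (0.17).

Where does the transition state lie? 43% of the stretch of the path in which the bonds change lies before the transition state. The blind forecast that the transition state would be central does not hold: judged by how far the bond changes have come at the transition state, 32% on average (under 40% early, over 60% late), the transition state is early; the per cent of the stretch says where it lies on the way, which is another measure. And how high is that saddle? The calculation gives a 23.7 kcal/mol barrier above the complex of the two partners, in electronic energy at ωB97M-V/def2-TZVP//B3LYP-D3(BJ)/def2-SVP in the gas phase. The path's own energies give a 21.3 kcal/mol barrier above the complex of the two partners, in electronic energy at B3LYP-D3(BJ)/def2-SVP in the gas phase. On that number, the blind forecast of 24.0 kcal/mol for the barrier in electronic energy above the complex of the two partners at B3LYP-D3(BJ)/def2-SVP in the gas phase proved 2.7 kcal/mol too high. As for the shape of the path, the blind forecast that the path would run in one stage holds: the path runs in one stage.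

Do C1-C2 and C11-C9 change together or one after the other? The forecast that C11-C9 would change before C1-C2 along the path has the numbers leaning its way: they put C11-C9 ahead, though not by enough on every measure for a firm call. C11-C9 is half changed at 53% of the stretch of the path in which the bonds change, and C1-C2 is half changed at 58% of that stretch.

Look again at C1-C2 and C11-C9 beyond the saddle: 50% of the way along the stretch of the path in which the bonds change, the electronic energy at B3LYP-D3(BJ)/def2-SVP in the gas phase lies 20.3 kcal/mol above the complex of the two partners; C1-C2 measures 2.11 Å (bond order 0.39), C11-C9 measures 2.01 Å (0.48). From the point at 50% of that stretch the energy has 48.8 kcal/mol yet to fall to the minimum at the product end of the path. For the whole step the calculation gives a reaction energy of -28.5 kcal/mol between the minima at the two ends of the path, in electronic energy at B3LYP-D3(BJ)/def2-SVP in the gas phase.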